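Bonds to make and break, reading `Fc1cccc([C@H:9]([F:1])[CH2:4][SiH3:3])c1>>Fc1cccc([CH:9]=[CH2:4])c1.[F:1][SiH3:3]` from left to right: Si3-F1 has to form, and Si3-C4 and C9-F1 have to break. The step drawn here, read from left to right, is a four-centre beta-elimination of a 2-substituted ethylsilane. The reactant `Fc1cccc([C@H:9]([F:1])[CH2:4][SiH3:3])c1` is a benzene ring with two substituents in a meta relation: a fluorine on the ring, which carries no label, and a two-carbon side chain. C9 is the chain carbon joined to the ring. It bears the ring, F1, one hydrogen and C4, four different neighbours, and it is a stereocentre as drawn. C4 is a methylene carbon whose remaining bond goes to Si3, a silicon with three hydrogens. F1 and Si3 stand on neighbouring carbons, linked through the C4-C9 single bond. In the alkene `[CH2:4]=[CH:9]c1cccc(F)c1`, a meta-fluorostyrene, C4-C9 rises to a double bond, C9 bears one hydrogen besides the ring, and C4 is a terminal methylene. The new bond Si3-F1 stands in `[F:1][SiH3:3]`, fluorosilane, where Si3 holds F1 and its three hydrogens. Barriers from the reactant at its lowest located minimum, in electronic energy, in the gas phase, on geometries optimised at B3LYP-D3(BJ)/def2-SVP. Between B3LYP/def2-SVP and B3LYP-D3(BJ)/def2-SVP this step's barrier moves by +0.3 kcal/mol: from 31.7 kcal/mol to 32.0 kcal/mol. For that change the class's median is -0.3 kcal/mol over 114 steps computed alike; eight of ten lie between -1.7 kcal/mol and +0.2 kcal/mol; this step lies over the upper end of that span. The class's median move is small, -0.3 kcal/mol, so it is the allowance that counts; the barrier at B3LYP-D3(BJ)/def2-SVP of a next step computed alike is estimated by its barrier at B3LYP/def2-SVP with the class's median added, give or take 1.4 kcal/mol: of the steps counted, eight of ten or more bear that out. Left as it stands, this step's 31.7 kcal/mol at B3LYP/def2-SVP lies 0.3 kcal/mol from its barrier at B3LYP-D3(BJ)/def2-SVP; the sum with the median, 31.4 kcal/mol, is 0.6 kcal/mol off, within the allowance; for this one step adding the median widens the miss; that allowance is the span's longer side from the median: a step can lie beyond the end nearer the median and within the allowance. This step is itself among the 114 steps counted.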